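The forecaster could see the structures, the bonds that change, the level and the medium. It could see no number of the calculation. The step as drawn is `C[N:3]([CH2:1][CH:8]=[CH2:6])[C:7](c1cc(F)cc(F)c1)=[CH2:4]>>C/[N:3]=[C:7](/c1cc(F)cc(F)c1)[CH2:4][CH2:6][CH:8]=[CH2:1]`.

The step drawn here, read from left to right, is a Claisen-type [3,3]-sigmatropic rearrangement of an allyl vinyl or allyl aryl ether, sulfide or amine.

What does the drawing itself say? N3 carries a methyl group, the allyl chain through C1, and C7. C7 bears the difluorophenyl ring and a double bond to the methylene end C4, while C8 in the allyl chain has a double bond to the methylene end C6. C4-C6 forms and N3-C1 breaks in the same step. C7-N3 rises to a double bond and C4-C7 drops to a single bond. C1-C8 rises to a double bond and C8-C6 drops to a single bond.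

What would someone expect from that alone? From the drawing one would expect a concerted step, with nothing ionized and no intermediate on the way. The forecaster reasoned that the nitrogen lone pair would make C4 electron-rich, which should ease its bonding to C6. That help should bring the barrier below that of an all-carbon case. The forecaster judged that the difluorophenyl ring would stabilize the product and the transition state by conjugation, and it thought the fluorines would be too remote to act strongly.

What look should the transition state have? The forecaster reasoned that an imine would be stronger than the enamine it replaces, so the step should run clearly downhill. The forecaster expected bond making and bond breaking to stay roughly balanced, so the transition state should be central. From all this the forecaster inferred a figure for the barrier and a length each for C4-C6 and N3-C1 at the transition state.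

How high is the climb? Here the level is ωB97M-V/def2-TZVP//B3LYP-D3(BJ)/def2-SVP in the gas phase, energies are told in electronic energy and a barrier is measured from the reactant at its lowest located minimum, save where something else is named. The calculation gives a 37.0 kcal/mol barrier in electronic energy above the reactant at its lowest located minimum at ωB97M-V/def2-TZVP//B3LYP-D3(BJ)/def2-SVP in the gas phase. The blind forecast of 27.0 kcal/mol for the barrier in electronic energy above the reactant at its lowest located minimum at ωB97M-V/def2-TZVP//B3LYP-D3(BJ)/def2-SVP in the gas phase proved 10.0 kcal/mol too low.

What separates the two ends of the step? The computed answer is a reaction energy of -6.4 kcal/mol in electronic energy between the reactant and the product, each at its lowest located minimum at ωB97M-V/def2-TZVP//B3LYP-D3(BJ)/def2-SVP in the gas phase.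

What does the saddle point look like? There the reacting atoms C4, C7, N3, C1, C8 and C6 form a ring of six atoms, lying roughly as in the chair form of cyclohexane.

How long is the new bond at that point? The path closes with C4-C6 measuring 1.55 Å at the product end of the path. The structure on the way there has C4-C6 measuring 2.12 Å at the transition state. The forecast of 2.25 Å for C4-C6 proved 0.13 Å too long, which counts as a hit.

And the bond that breaks? The path opens with N3-C1 measuring 1.47 Å at the reactant end of the path. The optimised saddle point has N3-C1 measuring 1.94 Å at the transition state. The forecast of 2.05 Å for N3-C1 proved 0.11 Å too long, which counts as a hit.

How far have the bonds come? The charges are IAO charges and the bond orders are of Wiberg's kind, in the IAO basis, at B3LYP-D3(BJ)/def2-SVP. The pair that forms and breaks shows a C4-C6 bond order of 0.45 at the transition state and an N3-C1 bond order of 0.50. On the nitrogen side of the ring stand a C7-N3 bond order of 1.36 and a C4-C7 bond order of 1.39. On the allyl side stand a C1-C8 bond order of 1.39 and a C8-C6 bond order of 1.46. C4-C6 stands at 46% of its change in bond order, and N3-C1 stands at 49% of its change in bond order. The two forming and breaking bonds have made 47% of their change in bond order on average. The same structure has a synchronicity of 0.98 at the transition state. The blind forecast that the transition state would be central holds: this is a central transition state.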